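The groups on and next to the reacting atoms can be read from the drawing: `C[C:1](O[C:4](N)=[C:2](C)C)=[O:8]>>C[C@:1]12O[C@@:4]1(N)[C:2](C)(C)[O:8]2`. The steps classed with this one are steps that start from one molecule, taken from a public data set and computed anew; they share one pattern of bonds with it: a carbon-carbon bond forms, a carbon-oxygen bond forms, a carbon-carbon double bond becomes a single bond and a carbon-oxygen double bond becomes a single bond. In the steps of one class the same bonds change and the same ones share an atom; the members have at most 9 non-hydrogen atoms.

What sits at each reacting atom? C1 is a carbonyl carbon: it bears a methyl group, a double bond to O8 and a single bond to the ester oxygen. That oxygen joins C1 to C4 in the open-chain reactant. C4 bears an amino group and stands in a double bond to C2. C2 bears two methyl groups. O8 is bonded to C1 alone.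

Which bonds change? C4-C1 forms and C2-O8 forms, two new bonds within one molecule. C4-C2 drops to a single bond, and C1-O8 drops to a single bond.

What is new in the product? It is a bicyclic molecule whose two rings are fused at C1-C4. The three-membered ring consists of C1, C4 and the former ester oxygen; the four-membered ring consists of C1, C4, C2 and O8. C1 now bears a methyl group, two ring oxygens and C4. C4 bears the amino group, the ring oxygen, C1 and C2. C2 bears two methyl groups, O8 and C4, and O8 bridges C1 and C2.

Both barriers are electronic energies in the gas phase, counted from the minimum at the reactant end of the path, on geometries from B3LYP-D3(BJ)/def2-SVP. This step's barrier reads 84.7 kcal/mol at B3LYP/def2-SVP and 83.2 kcal/mol at B3LYP-D3(BJ)/def2-SVP, a move by -1.5 kcal/mol. For that change the class's median is -0.4 kcal/mol over 118 steps computed alike; eight of ten lie between -0.9 kcal/mol and +0.4 kcal/mol; this step lies under the lower end of that span. The class's median move is small, -0.4 kcal/mol, so it is the allowance that counts; for a next step of this class computed alike, add the class's median to its barrier at B3LYP/def2-SVP and allow 0.8 kcal/mol either way for the barrier at B3LYP-D3(BJ)/def2-SVP: eight of ten or more of the counted steps lay inside. Two distances for this step: 1.5 kcal/mol between its barriers at B3LYP/def2-SVP and at B3LYP-D3(BJ)/def2-SVP as they stand, 1.1 kcal/mol once the median is added (84.3 kcal/mol): the latter is outside the allowance. The 118 steps counted include this step.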